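`C[Si](C)(C)C[N:9]=[N+:7]=[N-:6].C1[CH:1]=[CH:8]1>>C[Si](C)(C)C[N:9]1[N:7]=[N:6][C@H:8]2C[C@@H:1]12`

`CC(C)(C)[N:9]=[N+:7]=[N-:6].C1[CH:1]=[CH:8]1>>CC(C)(C)[N:9]1[N:7]=[N:6][C@@H:8]2C[C@H:1]12`

As drawn, from left to right, either reaction is a 1,3-dipolar cycloaddition of an azide to an alkene.

The single change between the two structures lies in the group on N9. The (trimethylsilyl)methyl member has a methylene carbon on N9, and that carbon is bonded to a silicon atom bearing three methyl groups; the tert-butyl member has a quaternary carbon on N9, bearing three methyl groups. Each group is attached to an organic azide, an unbranched chain of three nitrogen atoms, N9, N7 and N6, drawn with a formal positive charge on N7 and a formal negative charge on N6. The partner is the same molecule in both members: cyclopropene, a three-membered carbon ring with a double bond C1-C8 and a methylene group as its third atom. Two bonds form in the one step as drawn, N9-C1 and N6-C8, and no bond breaks outright. N9-N7 drops to a single bond, and C1-C8 drops to a single bond. The changed group stands directly on a reacting atom: N9 is one end of the new bond N9-C1. Each product is bicyclic: a five-membered ring of N9, N7, N6, C8 and C1, with a double bond between N7 and N6, shares C1-C8 with the three-membered carbon ring, and N9 bears the group of its member.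

A gap is called only where it is larger than 1.0 kcal/mol; each structure is optimised at B3LYP-D3(BJ)/def2-SVP, and the harmonic frequencies are computed on it at the same level; either member's barrier starts from the separated molecules; every barrier below is computed at B3LYP-D3(BJ)/def2-SVP in the gas phase; 298.15 K and 1 atm, ideal gas, are the conditions of the free energies; two freely moving molecules have become one body at the saddle point, which trades translation and rotation for vibration, and the free energy counts this trade where the electronic energy does not.

For the (trimethylsilyl)methyl member the barrier in electronic energy is 7.6 kcal/mol, for the tert-butyl member it is 9.4 kcal/mol; the (trimethylsilyl)methyl member's is the lower by 1.8 kcal/mol.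

In free energy the calculation gives 19.9 kcal/mol for the (trimethylsilyl)methyl member and 21.9 kcal/mol for the tert-butyl member: the (trimethylsilyl)methyl member has the lower barrier, by 2.0 kcal/mol.

Between electronic energy and free energy the two barriers move by +12.3 kcal/mol (the (trimethylsilyl)methyl member) and +12.5 kcal/mol (the tert-butyl member); with its sign, as the tert-butyl member's barrier less the (trimethylsilyl)methyl member's, the gap reads +1.8 kcal/mol and then +2.0 kcal/mol: a move of 0.2 kcal/mol.

With 490 pairs of 505 reactions of this class counted, 13.8 kcal/mol is the median size of a barrier's move and 0.5 kcal/mol that of a gap's; eight of ten gaps move by 1.0 kcal/mol or less; counted over the 278 pairs whose gap is called in electronic energy: the same order in free energy in 222, the other order in none, too close to call in 56; this pair is one of those counted.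

When a further pair of the class is taken up, carry the gap over from electronic energy to free energy unchanged and allow 1.0 kcal/mol, which covers eight cases of ten; a barrier by itself moves by 13.8 kcal/mol in the median, at least twice as far as a gap (0.5 kcal/mol); the 1.0 kcal/mol comes from the spread of the gaps' moves and says nothing of the error of the harmonic treatment.

This pair's own move of the gap, 0.2 kcal/mol, lies within the 1.0 kcal/mol that covers eight cases of ten; the order of the two holds, with the (trimethylsilyl)methyl member the lower in electronic energy as in free energy.

How often such an estimate holds was counted on some computed cases of the class; for further cases it may hold less often.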